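Look at the reaction on the board: `CO[C:6](C)=[C:8]=O.CC(C)(C)[CH:9]=[O:4]>>CO[C@:6]1(C)[C:8](=O)[O:4][C@H:9]1C(C)(C)C`. Which bonds have to be made, and which have to change? Two bonds form, C6-C9 and C8-O4. No bond breaks: C6-C8 drops to a single bond, and C9-O4 drops to a single bond.

Now take the atoms one at a time, and keep a pencil in your hand. What does C6 start with? It carries a methoxy group and a methyl group, and a double bond joins it to C8. C8 also has a double bond to its terminal oxygen, so two double bonds meet at C8 and the first molecule is a ketene. And the second molecule? It is an aldehyde: C9 bears a hydrogen and a tert-butyl group, and a double bond joins it to O4.

Follow each atom across the arrow. C6 keeps its methoxy and methyl groups and ends with four single bonds, the new one going to C9. C8 keeps the double bond to its terminal oxygen and takes O4 as a new neighbour, so it ends as the carbonyl carbon of an ester. O4 ends with two single bonds, one to C9 and one to C8. C9 keeps its hydrogen and its tert-butyl group, and holds O4 by a single bond and C6 by a new one.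

What have you drawn at the end? The product holds a four-membered ring of three carbons and one oxygen, which makes it a cyclic ester. Notice how the ends pair up: the carbon bearing the methoxy group goes to the aldehyde carbon, and the middle carbon of the ketene goes to the aldehyde oxygen. The product as drawn has two stereocentres, C6 and C9. How high is the barrier for this step?

Energies are electronic, at B3LYP-D3(BJ)/def2-SVP; the barrier is counted from the complex of the two partners; each number in a solvent rests on single points at the gas-phase geometries and is set against the gas phase; 0.5 kcal/mol or less counts as about the same. For this step the calculation gives a barrier of 25.9 kcal/mol in the gas phase. In the conductor-like model acetonitrile lowers the barrier by 0.3 kcal/mol and toluene lowers it by 0.2 kcal/mol: both count as about the same as in the gas phase. In SMD acetonitrile leaves the barrier unchanged to the tenth of a kcal/mol and toluene raises it by 0.2 kcal/mol: both count as about the same as in the gas phase. For each solvent the two continuum models, the conductor-like one and SMD, give barriers within 0.5 kcal/mol of each other. The charges are IAO charges. As drawn, C6 is the ketene carbon bearing the methoxy and methyl groups, C8 is the ketene carbon bearing the terminal oxygen, C9 is the aldehyde carbon and O4 is the aldehyde oxygen; C6-C9 and C8-O4 form, while C6-C8 and C9-O4 each drop to a single bond. Signs aside, the labelled atoms bear about as much charge at the transition state as at the reactant end of the path. In every 100 steps computed alike whose labelled atoms bear about as much charge, signs aside, at the transition state, acetonitrile in the conductor-like model lowers the barrier in 54, raises it in 13 and leaves it about the same in 33: this step belongs to the 33 with about the same barrier; in SMD acetonitrile leaves this step's barrier about the same.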